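Let us put the step on the board and read off the bonds it has to make and break: `CC/[CH:4]=[N+:8](/C)[O-:6].CC[C:7](C)=[CH2:5]>>CC[C@H:4]1[N:8](C)[O:6][CH2:5][C@@:7]1(C)CC`. Two bonds form, C4-C7 and O6-C5. Nothing on the drawing breaks outright: C4-N8 drops to a single bond, and C7-C5 drops to a single bond. N8 keeps its methyl group and stays joined to O6, and the formal charges on those two atoms are gone on the right-hand side. C4 brings an ethyl group and a hydrogen, C7 brings a methyl and an ethyl group, and C5 is the methylene end of the alkene. Walk round from C4 through N8, O6, C5 and C7 and back to C4, and the product has a ring of five atoms.

The step drawn here, read from left to right, is a 1,3-dipolar cycloaddition of a nitrone to an alkene.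

The saddle point in front of us is endo, with methyl as the reference group, and in it the reacting atoms form a ring of five atoms. It and the minima on both sides were optimised at B3LYP-D3(BJ)/def2-SVP in the gas phase, and every other level on our board is a single point on those geometries. What is open? How far does each of the other levels stand from the geometry's own level, how high is the barrier at each, and what becomes of the reaction energy?

We fix our convention now: unless something else is named, an energy here is an electronic energy at B3LYP-D3(BJ)/def2-SVP in the gas phase and a barrier is counted from the separated molecules.

We take the other levels one functional after another, and one basis set after another. We start with the first of the single points: set against B3LYP-D3(BJ)/def2-SVP, B3LYP/6-31G(d)//B3LYP-D3(BJ)/def2-SVP raises the barrier, counted from the separated molecules, by 9.8 kcal/mol; both barriers are in electronic energy in the gas phase. The same functional with another basis set comes next: set against B3LYP-D3(BJ)/def2-SVP, B3LYP/def2-SVP//B3LYP-D3(BJ)/def2-SVP raises the barrier, counted from the separated molecules, by 10.3 kcal/mol; both barriers are in electronic energy in the gas phase. Then comes the other functional, with its own basis set: set against B3LYP-D3(BJ)/def2-SVP, ωB97M-V/def2-TZVP//B3LYP-D3(BJ)/def2-SVP raises the barrier, counted from the separated molecules, by 5.8 kcal/mol; both barriers are in electronic energy in the gas phase.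

Now the barriers themselves, in the same order. At the head of our column goes the geometry's own level, with a 15.9 kcal/mol barrier above the separated molecules, in electronic energy at B3LYP-D3(BJ)/def2-SVP in the gas phase. Under it we write a 25.7 kcal/mol barrier above the separated molecules, in electronic energy at B3LYP/6-31G(d)//B3LYP-D3(BJ)/def2-SVP in the gas phase. The next line carries a 26.2 kcal/mol barrier above the separated molecules, in electronic energy at B3LYP/def2-SVP//B3LYP-D3(BJ)/def2-SVP in the gas phase. The column closes with a 21.7 kcal/mol barrier above the separated molecules, in electronic energy at ωB97M-V/def2-TZVP//B3LYP-D3(BJ)/def2-SVP in the gas phase.

The reaction energies get a column of their own, and we keep the same order. At its head stands a reaction energy of -23.5 kcal/mol between the separate, relaxed molecules of the two sides, in electronic energy at B3LYP-D3(BJ)/def2-SVP in the gas phase. Beneath it we put a reaction energy of -15.9 kcal/mol between the separate, relaxed molecules of the two sides, in electronic energy at B3LYP/6-31G(d)//B3LYP-D3(BJ)/def2-SVP in the gas phase. The next line carries a reaction energy of -14.1 kcal/mol between the separate, relaxed molecules of the two sides, in electronic energy at B3LYP/def2-SVP//B3LYP-D3(BJ)/def2-SVP in the gas phase. The board ends with a reaction energy of -27.5 kcal/mol between the separate, relaxed molecules of the two sides, in electronic energy at ωB97M-V/def2-TZVP//B3LYP-D3(BJ)/def2-SVP in the gas phase.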